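Picture yourself in the forecaster's seat. What could it see? Two drawn molecules, the list of bonds that change, and the question to be answered. What could it not see? Any number of the calculation. Let us name the players: partner A is `[CH2:9]=[CH:4][C:5](=[CH2:2])Br`, which bears C2, C4, C5 and C9, and partner B is `[CH2:7]=[C:6](Br)C(=O)OC`, which bears C6 and C7. Read the drawings with me. In partner A a chain of four carbon atoms runs from C2 through C5 and C4 to C9, and C5 bears a bromine. In partner B the atom C6 bears both a bromine and the ester group, while C7 is a plain methylene end. C9-C6 forms and C2-C7 forms, so a ring closes in the product. The ring of the product has six members, with C4-C5 drawn as its double bond.

How did the forecaster get from there to lengths? The forecaster reasoned that the ester group draws electron density out of the double bond of partner B. It expected the bare methylene end C7 to be the place where bonding would begin. On the other side, the forecaster judged C2 to be the end of the chain that would reach out most readily, since the bromine on C5 was thought to push electron density toward it. C2-C7 was therefore expected to be the shorter contact at the saddle point. C9-C6 should stay longer, the forecaster argued, since C6 carries two substituents that would keep C9 away.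

And the barrier? The forecaster reasoned that the ester group would ease the climb somewhat, that the bromine on C6 would add some cost at the forming bond, and that the bromine on partner A would change almost nothing. As to the place of the saddle point on the path, the forecaster thought that both contacts would still be long against their final lengths, so it expected an early transition state.

Now turn to the optimised structure, one contact at a time. Take the bond at the substituted carbon: the saddle point has C9-C6 at 2.63 Å at the transition state. The forecast of 2.50 Å for C9-C6 was 0.13 Å too short, which counts as a hit. What of the methylene end? There the geometry shows C2-C7 at 2.02 Å. For this second contact, the forecast of 2.10 Å for C2-C7 was 0.08 Å too long, which counts as a hit. For scale, the finished ring has C9-C6 at 1.53 Å at the product end of the path and C2-C7 at 1.54 Å.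

How far have the bonds come by then? A word on terms before you read on: by bond order is meant the Wiberg bond order in the IAO basis, by charge the IAO charge, at B3LYP-D3(BJ)/def2-SVP. With that settled, C9-C6 has made 19% of its change in bond order at the transition state, and C2-C7 has made 48% of its change in bond order. You can also take the pair as a whole: on average the two forming bonds stand at 34% of their change in bond order. On the place of the saddle point along the path, the blind forecast that the transition state would be early holds: the saddle point is early.

That leaves the height of the climb. You need the convention here, and it is this: barriers are counted from the separated molecules; unless something else is named they are given in electronic energy with zero-point energy, in the gas phase, at ωB97M-V/def2-TZVP//B3LYP-D3(BJ)/def2-SVP. From the two partners to the saddle point the calculation finds a barrier in electronic energy with zero-point energy above the separated molecules at ωB97M-V/def2-TZVP//B3LYP-D3(BJ)/def2-SVP in the gas phase that comes to 17.7 kcal/mol. Set against that figure, the blind forecast of 19.5 kcal/mol for the barrier in electronic energy with zero-point energy above the separated molecules at ωB97M-V/def2-TZVP//B3LYP-D3(BJ)/def2-SVP in the gas phase was 1.8 kcal/mol too high, which counts as a hit.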